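`[H]/[N:5]=[C:4](\C)N[C:9]#[CH:7]`

The bonds change within a ring of five atoms at the saddle point, and two of its members, N5 and C7, are still unbonded in the starting molecule. That molecule, `[H]/[N:5]=[C:4](\C)N[C:9]#[CH:7]`, is an open chain. The imine nitrogen N5 carries a hydrogen and is doubly bonded to C4. C4 bears a methyl group and a second nitrogen, and that nitrogen carries the ethynyl unit through C9. C7 is the terminal alkyne carbon, with one hydrogen of its own. Closing the chain means bringing its two ends into contact: N5-C7 forms, and this is the only new bond of the step. Nothing breaks. The product `C[c-:4]1[nH+][c-:9][cH:7][nH+:5]1` is a five-membered heterocycle in which both nitrogens carry a hydrogen, C7 keeps its hydrogen, and C9 is left with two ring neighbours only.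

The geometries of the saddle point and of the minima on both sides of it were optimised at B3LYP-D3(BJ)/def2-SVP, and the other levels considered are single points on those geometries. Two questions are then open. How high is the barrier to this ring closure? By how much does that number move when the level is changed while the geometries are kept?

The convention comes before any energy: the level is B3LYP-D3(BJ)/def2-SVP in the gas phase and the energies are given in electronic energy, unless something else is named; a barrier is counted from the minimum at the reactant end of the path.

The shifts are taken up ahead of the absolute values. For the first of the two other levels, set against B3LYP-D3(BJ)/def2-SVP, M06-2X/def2-TZVP//B3LYP-D3(BJ)/def2-SVP raises the barrier, counted from the minimum at the reactant end of the path, by 4.7 kcal/mol, both in electronic energy in the gas phase. For the second, set against B3LYP-D3(BJ)/def2-SVP, ωB97M-V/def2-TZVP//B3LYP-D3(BJ)/def2-SVP raises the barrier, counted from the minimum at the reactant end of the path, by 1.7 kcal/mol, both in electronic energy in the gas phase. These statements concern this one saddle point and these three levels; they say nothing about which value is to be trusted.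

With the shifts stated, the barriers themselves can be set side by side in the same order of levels: on the geometries optimised at B3LYP-D3(BJ)/def2-SVP, the saddle point's and those of the minima on both sides, the barrier in electronic energy above the minimum at the reactant end of the path in the gas phase comes to 18.7 kcal/mol at B3LYP-D3(BJ)/def2-SVP, 23.5 kcal/mol at M06-2X/def2-TZVP and 20.4 kcal/mol at ωB97M-V/def2-TZVP.

The reaction energy is a separate matter, counted between the two minima of the path. The geometry's own level yields a reaction energy in electronic energy between the minima at the two ends of the path at B3LYP-D3(BJ)/def2-SVP in the gas phase that comes to -8.9 kcal/mol. The first single-point level returns a reaction energy in electronic energy between the minima at the two ends of the path at M06-2X/def2-TZVP//B3LYP-D3(BJ)/def2-SVP in the gas phase that comes to -6.3 kcal/mol. The remaining level has a reaction energy in electronic energy between the minima at the two ends of the path at ωB97M-V/def2-TZVP//B3LYP-D3(BJ)/def2-SVP in the gas phase that comes to -8.0 kcal/mol.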